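Before any energy is quoted, what do the drawn structures show? The reactant `CC[C@@H:5](C)[CH2:6][O:8][CH:1]=[O:7]` is a formate ester. The ester oxygen O8 is bonded to the methylene carbon C6 and to the formyl carbon C1, which bears the carbonyl oxygen O7. Next to C6 stands C5, a carbon with a methyl group, an ethyl group and the hydrogen H5. The products are the alkene `C=C(C)CC` and the acid `O=CO`.

Which bonds have to change to get there? H5-C5 breaks and C6-O8 breaks, while H5-O7 forms as the one new bond. C5-C6 rises to a double bond. O8-C1 rises to a double bond, and C1-O7 drops to a single bond. At the saddle point the reacting atoms H5, C5, C6, O8, C1 and O7 form a ring of six atoms.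

How high is the barrier, and by what convention is it counted? That has to be settled ahead of any number: energies are given in electronic energy at B3LYP-D3(BJ)/def2-SVP in the gas phase, unless something else is named, and a barrier is counted from the reactant at its lowest located minimum. The saddle point and the minima on both sides were optimised at B3LYP-D3(BJ)/def2-SVP, and the search there ends with a 49.8 kcal/mol barrier in electronic energy above the reactant at its lowest located minimum at B3LYP-D3(BJ)/def2-SVP in the gas phase. For the balance between the two sides the calculation yields a 17.8 kcal/mol reaction energy in electronic energy between the separate, relaxed molecules of the two sides at B3LYP-D3(BJ)/def2-SVP in the gas phase.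

A sceptic then asks what this number is worth elsewhere: what do single points at other levels on those same structures return? Take PBE0-D3(BJ)/def2-TZVP to begin with. The single points there come to a 51.3 kcal/mol barrier in electronic energy above the reactant at its lowest located minimum at PBE0-D3(BJ)/def2-TZVP//B3LYP-D3(BJ)/def2-SVP in the gas phase, beside a 16.5 kcal/mol reaction energy in electronic energy between the separate, relaxed molecules of the two sides at PBE0-D3(BJ)/def2-TZVP//B3LYP-D3(BJ)/def2-SVP in the gas phase. As for the shift, set against B3LYP-D3(BJ)/def2-SVP, PBE0-D3(BJ)/def2-TZVP//B3LYP-D3(BJ)/def2-SVP raises the barrier, counted from the reactant at its lowest located minimum, by 1.5 kcal/mol, both in electronic energy in the gas phase.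

What of M06-2X/6-311+G(d,p)? The result is a 56.9 kcal/mol barrier in electronic energy above the reactant at its lowest located minimum at M06-2X/6-311+G(d,p)//B3LYP-D3(BJ)/def2-SVP in the gas phase, and set against B3LYP-D3(BJ)/def2-SVP, M06-2X/6-311+G(d,p)//B3LYP-D3(BJ)/def2-SVP raises the barrier, counted from the reactant at its lowest located minimum, by 7.1 kcal/mol, both in electronic energy in the gas phase. The products there stand at a 16.1 kcal/mol reaction energy in electronic energy between the separate, relaxed molecules of the two sides at M06-2X/6-311+G(d,p)//B3LYP-D3(BJ)/def2-SVP in the gas phase. And M06-2X/def2-TZVP? Here the single points deliver a 57.0 kcal/mol barrier in electronic energy above the reactant at its lowest located minimum at M06-2X/def2-TZVP//B3LYP-D3(BJ)/def2-SVP in the gas phase, along with a 15.6 kcal/mol reaction energy in electronic energy between the separate, relaxed molecules of the two sides at M06-2X/def2-TZVP//B3LYP-D3(BJ)/def2-SVP in the gas phase. For this last level, set against B3LYP-D3(BJ)/def2-SVP, M06-2X/def2-TZVP//B3LYP-D3(BJ)/def2-SVP raises the barrier, counted from the reactant at its lowest located minimum, by 7.1 kcal/mol, both in electronic energy in the gas phase.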